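`CC(C)/[CH:8]=[S+:1]/[O-:4].c1coc([CH:9]=[CH2:6])c1>>CC(C)[C@@H:8]1[S:1][O:4][C@@H:9](c2ccco2)[CH2:6]1`

`CC(C)/[CH:8]=[S+:1]/[O-:4].CN(C)C(=O)[CH:9]=[CH2:6]>>CC(C)[C@H:8]1[S:1][O:4][C@H:9](C(=O)N(C)C)[CH2:6]1`

The pair shown is made of two reactions of a single class: from left to right as drawn, a 1,3-dipolar cycloaddition of a sulfine (a thiocarbonyl oxide) to an alkene each time.

Same in both: the left-hand side starts from the sulfine `CC(C)/[CH:8]=[S+:1]/[O-:4]`, with an isopropyl group on C8, a double bond C8-S1, a positive charge on S1 and a negative charge on O4. Its partner is a terminal alkene, the double bond C6-C9 with C6 as the bare methylene end. In the 2-furyl member that alkene is `[CH2:6]=[CH:9]c1ccco1`, in the dimethylcarbamoyl member `[CH2:6]=[CH:9]C(=O)N(C)C`. The right-hand side of each reaction is one neutral molecule with a five-membered ring, closed through C8, S1, O4, C9 and C6. Two new bonds stand there that the left-hand side lacks: C8-C6 and O4-C9. Nothing is cut apart: C8-S1 drops to a single bond, C6-C9 drops to a single bond, and the charges on S1 and O4 are gone. The one changed group sits on C9, itself an atom whose bonds change. On the left, C9 is an alkene carbon; on the right, a ring carbon bonded to O4 and C6. The 2-furyl member carries a furan ring there, joined through the ring carbon beside its oxygen. The dimethylcarbamoyl member carries a carbonyl carbon there, bearing its oxygen and a dimethylamino nitrogen.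

Reactants and products keep their gas-phase structures, and the solvent model is applied to these in a single-point calculation; either member's reaction energy is a difference between the separate, relaxed molecules of the two sides: right-hand side less left-hand side; the level B3LYP-D3(BJ)/def2-SVP and electronic energy are common to the four reaction energies; reaction energies are ranked with their signs, the more negative being the lower, and not ranked at 1.0 kcal/mol or less apart.

In the gas phase the reaction energy of the 2-furyl member is -40.7 kcal/mol and that of the dimethylcarbamoyl member -47.5 kcal/mol: a difference of 6.8 kcal/mol, and the dimethylcarbamoyl member lies lower.

For the reaction energy in a conductor-like polarizable continuum model of acetonitrile the calculation returns -37.3 kcal/mol for the 2-furyl member and -42.3 kcal/mol for the dimethylcarbamoyl member, so that the dimethylcarbamoyl member lies 5.0 kcal/mol lower.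

The difference, the dimethylcarbamoyl member's reaction energy less the 2-furyl member's, is itself a reaction energy: that of a formal exchange, the dimethylcarbamoyl member's reaction run forwards and the 2-furyl member's run backwards.

As the medium changes, the 2-furyl member's reaction energy shifts by +3.4 kcal/mol, the dimethylcarbamoyl member's by +5.2 kcal/mol; the difference reads -6.8 kcal/mol in the gas phase and -5.0 kcal/mol in the conductor-like model of acetonitrile and so changes by 1.8 kcal/mol.

Within the class (480 counted pairs from 376 reactions), the median sizes are 3.4 kcal/mol for the shift of a reaction energy and 0.6 kcal/mol for the change of a difference; in eight pairs out of ten the change stays at 1.1 kcal/mol or less; a lower member is named in the gas phase in 374 pairs; in the conductor-like model of acetonitrile that member stays lower in 338, gives way in none, and the call is too close in 36; that count includes this pair.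

For one more pair from the class, take the difference in the conductor-like model of acetonitrile to be its value in the gas phase: within 1.1 kcal/mol of that value eight times out of ten; the lower member stays the lower in 338 of 374 pairs that can be ranked; single reaction energies are shifted at least twice as much, 3.4 kcal/mol against 0.6 kcal/mol in the median; the counts compare one setting with the other and give no verdict on the continuum model.

In this pair the difference changes by 1.8 kcal/mol, outside the rule's 1.1 kcal/mol; the dimethylcarbamoyl member stays the lower member, in the gas phase and in the conductor-like model of acetonitrile.

How often such an estimate holds was counted on some computed cases of the class; for further cases it may hold less often.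

The def2-SVP basis is too small for the bonds of oxidised sulfur. The gas-phase reaction energies are better taken from ωB97M-V/def2-TZVP, which on the same geometries gives -33.3 kcal/mol for the 2-furyl member and -38.2 kcal/mol for the dimethylcarbamoyl member.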